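The bonds to be made and broken are read off the labelled reaction `c1ccc([C:4]([CH:9]=[C:5]=[O:10])=[O:6])cc1.CCO[C:2]#[CH:7]>>CCO[c:2]1[o:6][c:4](-c2ccccc2)[cH:9][c:5](=[O:10])[cH:7]1`. As drawn, from left to right, this step is a [4+2] cycloaddition of an alpha-oxoketene with an alkyne to a 4H-pyran-4-one.

The oxoketene is a phenyl ketone at one end and a ketene at the other. Its carbonyl carbon C4 bears the phenyl ring and the doubly bonded oxygen O6, and a single bond joins it to C9. C9 carries one hydrogen and is double-bonded to C5, the ketene carbon, which is in turn double-bonded to O10. The atoms O6, C4, C9 and C5 make up an unbroken chain. The alkyne is an ethyl ether: C2 bears the ethoxy oxygen, C7 bears one hydrogen, and a triple bond joins the two carbons.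

Two bonds form, and each links the two molecules. O6-C2 joins the ketone oxygen to the alkyne carbon with the ethoxy group, and C5-C7 joins the ketene carbon to the alkyne carbon with the hydrogen. As drawn, no bond breaks. Within the oxoketene, O6-C4 drops to a single bond, C4-C9 rises to a double bond, and C9-C5 drops to a single bond. In the alkyne, C2-C7 drops to a double bond.

The product has a new six-membered ring with one oxygen in it. C2 now bears both the ethoxy group and the ring oxygen O6, and O10 stands on C5 as a carbonyl oxygen outside the ring.

Both barriers are electronic energies in the gas phase, counted from the separated molecules, on geometries from B3LYP-D3(BJ)/def2-SVP. Between B3LYP-D3(BJ)/def2-SVP and ωB97M-V/def2-TZVP this step's barrier moves by +6.7 kcal/mol: from 2.1 kcal/mol to 8.8 kcal/mol. In its class, 127 steps computed alike, the same change comes to +7.4 kcal/mol in the median and to between +6.1 kcal/mol and +8.2 kcal/mol in eight of ten: this step lies inside that span. Add the class's median to a barrier at B3LYP-D3(BJ)/def2-SVP: in eight of ten or more of these steps the sum lay within 1.3 kcal/mol of the barrier at ωB97M-V/def2-TZVP; on a next step of the class allow for as much. For this step the sum is 9.5 kcal/mol and the barrier at ωB97M-V/def2-TZVP 8.8 kcal/mol: 0.7 kcal/mol apart, within the allowance; with nothing added the two barriers lie 6.7 kcal/mol apart; this step is one of the 127 steps counted.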